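`[H]/[O+]=[CH:4]/[CH:9]=[C:3](/C)[NH:2][O-:7]`

The bonds change in a ring of five atoms at the saddle point: O7, N2, C3, C9 and C4. Here is the step as drawn, `[H]/[O+]=[CH:4]/[CH:9]=[C:3](/C)[NH:2][O-:7]>>C[C:3]1=[CH:9][CH:4](O)[O:7][NH:2]1`. The starting material `[H]/[O+]=[CH:4]/[CH:9]=[C:3](/C)[NH:2][O-:7]` is an open chain. At one end sits O7, which carries a negative formal charge and is bonded to N2. At the other end sits C4, which is doubly bonded to a protonated oxygen with a positive formal charge. Between them run N2, the methyl-bearing C3, and C9. The two charged ends belong to the same molecule, and C4-O7 forms. The product `C[C:3]1=[CH:9][CH:4](O)[O:7][NH:2]1` is a neutral ring in which C4 holds a hydroxyl group and is joined to O7. Both formal charges are gone in the drawing.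

For anyone planning around such a ring closure, the practical question is the height of the climb, and a further one comes with it. The saddle point and the minima on both sides of it were located at B3LYP-D3(BJ)/def2-SVP; the other levels are energy evaluations on those same structures. How much does the barrier move when the level is changed? What does the dispersion term contribute? Does the answer change when a different functional with a different basis set is applied?

A word on conventions comes before any energy: unless something else is named, an energy here is an electronic energy at B3LYP-D3(BJ)/def2-SVP in the gas phase, and a barrier is counted from the minimum at the reactant end of the path.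

The shifts come next, beginning with the change that touches only the dispersion term. The calculation finds that at B3LYP-D3(BJ)/def2-SVP, in electronic energy, the D3(BJ) dispersion term moves the barrier, counted from the minimum at the reactant end of the path, by 0.3 kcal/mol, which counts as about the same. The other change of level swaps both the functional and the basis set, and going from B3LYP-D3(BJ)/def2-SVP to ωB97M-V/def2-TZVP//B3LYP-D3(BJ)/def2-SVP, in electronic energy in the gas phase, lowers the barrier, counted from the minimum at the reactant end of the path, by 1.7 kcal/mol.

Now to the barriers themselves, in the same order of levels: with the saddle point and the minima on both sides kept as optimised at B3LYP-D3(BJ)/def2-SVP, the barrier in electronic energy above the minimum at the reactant end of the path in the gas phase comes to 21.1 kcal/mol at B3LYP-D3(BJ)/def2-SVP, 21.4 kcal/mol at B3LYP/def2-SVP and 19.4 kcal/mol at ωB97M-V/def2-TZVP.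

That leaves the energy balance of the ring closure, asked at the same three levels. The geometry's own level has a reaction energy in electronic energy between the minima at the two ends of the path at B3LYP-D3(BJ)/def2-SVP in the gas phase that comes to -1.8 kcal/mol. With the dispersion term left out, the computed value is a reaction energy in electronic energy between the minima at the two ends of the path at B3LYP/def2-SVP//B3LYP-D3(BJ)/def2-SVP in the gas phase that comes to -1.7 kcal/mol. The third level yields a reaction energy in electronic energy between the minima at the two ends of the path at ωB97M-V/def2-TZVP//B3LYP-D3(BJ)/def2-SVP in the gas phase that comes to -10.0 kcal/mol.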